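Start by reading the groups at the reacting atoms off the drawing: `[N-:3]=[N+:4]=[O:9].COc1ccc(C[C:8]#[CH:7])cc1>>COc1ccc(C[c:8]2[n:3][n:4][o:9][cH:7]2)cc1`. As drawn, from left to right, this step is a 1,3-dipolar cycloaddition of nitrous oxide to an alkyne. What does the alkyne carry? Its terminal carbon C7 bears a hydrogen, and its inner carbon C8 bears a methylene group, which links it to a benzene ring with a methoxy group in the para position. And the other molecule? Nitrous oxide is a chain of three atoms, with N4 in the middle between N3 and O9; as drawn, N3 has the negative formal charge, N4 the positive one, and O9 none. Which bonds change? Two bonds form, O9-C7 and N3-C8, and they close a five-membered ring. The double bonds O9-N4 and N4-N3 and the triple bond C7-C8 of the drawn reactants now stand as bonds of that ring. What does each carbon bear in the product? C7 bears O9 and its hydrogen, C8 bears N3 and the methylene group, and the ring is drawn with no formal charges. Geometries from B3LYP-D3(BJ)/def2-SVP; on them electronic energies in the gas phase, barriers from the separated molecules. At B3LYP/def2-SVP this step's barrier is 27.6 kcal/mol, at B3LYP-D3(BJ)/def2-SVP 23.1 kcal/mol: a move by -4.5 kcal/mol. In its class 119 steps are computed alike, median move -4.4 kcal/mol; between -5.2 kcal/mol and -3.9 kcal/mol fall eight of ten moves: this step lies inside that span. Take the barrier at B3LYP/def2-SVP of a next step computed alike and add the median of its class; the barrier at B3LYP-D3(BJ)/def2-SVP should lie within 0.8 kcal/mol of that: eight of ten or more of the counted steps lay inside. This step's own barriers, 27.6 kcal/mol at B3LYP/def2-SVP and 23.1 kcal/mol at B3LYP-D3(BJ)/def2-SVP, differ by 4.5 kcal/mol; with the median added the sum reads 23.2 kcal/mol and misses by 0.1 kcal/mol: within the allowance. This step is itself among the 119 steps counted.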